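`CC(C)(C)[N:2]=[N+:8]=[N-:6].C[C:1]#[C:3]Br`

The ring in which the bonds change has five atoms: N2, N8 and N6 from one molecule, C1 and C3 from the other. The whole reaction as drawn is `CC(C)(C)[N:2]=[N+:8]=[N-:6].C[C:1]#[C:3]Br>>CC(C)(C)[n:2]1[n:8][n:6][c:1](C)[c:3]1Br`.

The first molecule is tert-butyl azide, `CC(C)(C)[N:2]=[N+:8]=[N-:6]`. It is a chain of three nitrogens. N2 carries the tert-butyl group, a single carbon with three methyl groups on it. N8 stands in the middle of the chain with a formal positive charge, and N6 stands at the free end with a formal negative charge. The second molecule is a small bromoalkyne, `C[C:1]#[C:3]Br`. Its two triple-bonded carbons are C1, which carries a methyl group, and C3, which carries the bromine. Neither of these carbons has a hydrogen on it.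

Two bonds form, N2-C3 and N6-C1, and these join the two ends of the nitrogen chain to the two alkyne carbons. That closes the ring. Inside it, N2-N8 drops to a single bond and C3-C1 drops to a double bond. N8 gains no new partner and stays between N2 and N6. Every atom of both molecules ends up in the product, and no hydrogen moves.

The product is a triazole, `CC(C)(C)[n:2]1[n:8][n:6][c:1](C)[c:3]1Br`, a neutral ring of three nitrogens and two carbons. The formal charges of the nitrogen chain are gone. The tert-butyl group stays on N2, now a ring nitrogen. The bromine stays on C3, the ring carbon right beside N2, so the tert-butyl group and the bromine stand on neighbouring ring atoms. The methyl group stays on C1, the ring carbon beside N6.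

As drawn, this reaction is a 1,3-dipolar cycloaddition of an azide to an alkyne; a card of that class is counted over 56 such reactions that we have computed ourselves, each with a path that joins its two ends; all of them pair an azide with an internal alkyne or ethyne. At ωB97M-V/def2-TZVP//B3LYP-D3(BJ)/def2-SVP in the gas phase, all energies are electronic; a barrier counts from the separated molecules. On the card the middle eight tenths of the barriers run from 15.1 kcal/mol to 21.6 kcal/mol, around a median of 20.0 kcal/mol. With each member left out in turn, the median of the others misses its barrier by 2.0 kcal/mol on the mean and comes within two kcal/mol for 75% of them. Made without this reaction, the estimate is 19.9 kcal/mol. The calculation gives a barrier of 22.1 kcal/mol. Against the card's middle eight tenths this barrier lies over the span's upper end. The estimate missed by 2.2 kcal/mol, too low; that is about as large as the card's mean error of 2.0 kcal/mol. At the saddle point, for N2-C3 the card's middle eight tenths run from 2.15 Å to 2.30 Å, the card's estimate is 2.23 Å, the calculated length 2.25 Å; for N6-C1 the card's middle eight tenths run from 2.12 Å to 2.25 Å, the card's estimate is 2.16 Å, the calculated length 2.15 Å. Judged by how far the bond changes have come, the transition state is early.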